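Two molecules meet here, and the groups around their reacting atoms can be read straight off the drawing. In `[H]/N=[CH:9]\[CH:6]=C`, C9 carries a doubly bonded nitrogen and its neighbour C6 carries a methylene end. In `C=[C:7](N)[N:3](N)N`, C7 carries a methylene end and an amino group, and N3 on it bears two amino groups of its own. The reaction as drawn is `[H]/N=[CH:9]\[CH:6]=C.C=[C:7](N)[N:3](N)N>>C=[CH:6][C:7](=C)N.[H]/N=[CH:9]\[N:3](N)N`. Two bonds form, C7-C6 and N3-C9, and two break, C9-C6 and N3-C7. At the transition state the reacting atoms form a ring of four atoms.

The forecaster reasoned that a four-centre exchange of single bonds would be intrinsically costly, since the new bonds could not form well until the old ones had largely gone. The two breaking bonds were expected to be very unequal. The forecaster mistakenly judged that N3 would be an easy leaving group from C7, though an unactivated amine-type nitrogen is a poor one, and it reasoned that the carbon left behind would be stabilised by the remaining amino group and the methylene end. C9-C6 should be reluctant to stretch until something had begun to bond to C9 or C6. N3-C7 should therefore change first, and C9-C6 should rupture only after that reorganisation. The transition state should sit roughly midway. The path was expected to run in two stages, with a second phase in which C9-C6 would break.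

In the calculation, barriers are counted from the complex of the two partners; unless something else is named they are given in electronic energy, in the gas phase, at B3LYP-D3(BJ)/def2-SVP. Throughout, bond orders are Wiberg bond orders in the IAO basis. Along the path the atoms to look at are N3 and C9. 1% into the stretch of the path in which the bonds change, the electronic energy at B3LYP-D3(BJ)/def2-SVP in the gas phase stands at 26.0 kcal/mol above the complex of the two partners; C7-C6 is 2.85 Å long (bond order 0.00), N3-C9 is 2.13 Å long (0.16), C9-C6 is 1.51 Å long (1.04), N3-C7 is 1.40 Å long (1.05).

Where on this stretch does the transition state lie? The transition state comes at 47% of the stretch of the path in which the bonds change. The blind forecast that the transition state would be central holds: judged by how far the bond changes have come at the transition state, 51% on average (under 40% early, over 60% late), the transition state is central; the per cent of the stretch says where it lies on the way, which is another measure. The climb to the transition state comes out as a barrier in electronic energy above the complex of the two partners at ωB97M-V/def2-TZVP//B3LYP-D3(BJ)/def2-SVP in the gas phase that comes to 84.7 kcal/mol. The path itself has a barrier in electronic energy above the complex of the two partners at B3LYP-D3(BJ)/def2-SVP in the gas phase that comes to 85.1 kcal/mol. The blind forecast of 45.0 kcal/mol for the barrier in electronic energy above the complex of the two partners at B3LYP-D3(BJ)/def2-SVP in the gas phase was 40.1 kcal/mol too low.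

Do the bonds change together or one after the other? The blind forecast that the path would run in two stages does not hold: along the path the bonds change in one stage. As to the sequence of the two breaking bonds, the forecast that N3-C7 would change before C9-C6 along the path does not hold: along the path N3-C7 lags behind C9-C6. C9-C6 reaches half of its change at 31% of the stretch of the path in which the bonds change, and N3-C7 reaches half of its change at 74% of that stretch. On the side of the new bonds, N3-C9 reaches half of its change at 25% of that stretch, and C7-C6 reaches half of its change at 58% of that stretch. At the transition state the bond to compare with N3-C7 is N3-C9. At the transition state, N3-C9 is further along than N3-C7.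

Then the bond to look at is C7-C6. 99% into the stretch of the path in which the bonds change, the electronic energy at B3LYP-D3(BJ)/def2-SVP in the gas phase stands at 22.2 kcal/mol above the complex of the two partners; C7-C6 is 1.49 Å long (bond order 1.02), N3-C9 is 1.40 Å long (1.04), C9-C6 is 2.74 Å long (0.01), N3-C7 is 2.22 Å long (0.11). At 99% of that stretch the path is not yet at its end: the energy there lies 32.6 kcal/mol above the minimum at the product end of the path. The calculation gives a reaction energy in electronic energy between the minima at the two ends of the path at B3LYP-D3(BJ)/def2-SVP in the gas phase that comes to -10.4 kcal/mol.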